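The reactant `N[C:5]1=[CH:9][CH2:4][C:8]1=O` is a ring of four carbon atoms. C5 carries an amino group and is drawn with a double bond to C9. C9 is joined to the methylene carbon C4, and C4 to the carbonyl carbon C8, which closes the ring back to C5. With labels the step is `N[C:5]1=[CH:9][CH2:4][C:8]1=O>>O=[C:8]=[CH2:4].N[C:5]#[CH:9]`.

Which bonds must change? C4-C9 breaks and C8-C5 breaks, so the ring falls into two fragments, `[CH2:4]=[C:8]=O` and `[CH:9]#[C:5]N`. C4-C8 rises to a double bond. C5-C9 becomes the triple bond of the second fragment. The four reacting atoms are the ring atoms themselves.

What would one expect from the structures alone? The forecaster reasoned that an even loss of both ring bonds should be disfavoured, so that the substituents would decide the sequence. It reasoned that a stretching C4-C9 bond could hand its electron pair toward C4 and the carbonyl oxygen, while the nitrogen lone pair would relieve positive character at C9 through C5. The forecaster thought that stretching C8-C5 first would put negative charge on an acyl carbon, which it judged to be poorly stabilised. C4-C9 was therefore expected to go first, and C8-C5 was expected to let go only once the first bond was essentially gone. The forecaster pictured a path in two stages through a single transition state. The forecaster assumed that trading two single bonds for pi bonds should cost energy, and it expected a late transition state with the look of separated fragments. The forecaster held that the amino and carbonyl groups would bring the barrier down from that of an unsubstituted ring.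

Two conventions come before the path itself. For the energies, what follows is electronic energy at B3LYP-D3(BJ)/def2-SVP in the gas phase wherever nothing else is named, with each barrier counted from the minimum at the reactant end of the path. For the bonds, the bond orders are of Wiberg's kind, in the IAO basis and the charges are IAO charges.

Where do the two ring bonds stand in the middle of the stretch? The thing to look at is the gap between C4 and C9 against the bond from C8 to C5: 51% into the stretch of the path in which the bonds change, the electronic energy at B3LYP-D3(BJ)/def2-SVP in the gas phase stands at 66.7 kcal/mol above the minimum at the reactant end of the path; C4-C9 is 2.46 Å long (bond order 0.44), C8-C5 is 1.59 Å long (0.77).

Where does the top of the path lie? The calculation finds that the transition state lies at 63% of the stretch of the path in which the bonds change. On its position among the bond changes, the blind forecast that the transition state would be late does not hold: judged by how far the bond changes have come, the transition state is central.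

How high is that top? The calculation gives a barrier of 68.3 kcal/mol in electronic energy above the minimum at the reactant end of the path at B3LYP-D3(BJ)/def2-SVP in the gas phase. On the same geometries it gives a barrier of 71.9 kcal/mol in electronic energy above the minimum at the reactant end of the path at ωB97M-V/def2-TZVP//B3LYP-D3(BJ)/def2-SVP in the gas phase. As for the height, the blind forecast of 42.0 kcal/mol for the barrier in electronic energy above the minimum at the reactant end of the path at B3LYP-D3(BJ)/def2-SVP in the gas phase came out 26.3 kcal/mol too low.

What is left of the ring beyond the top? The bond from the carbonyl carbon to the amino-bearing carbon is now the one to watch: 76% into the stretch of the path in which the bonds change, the electronic energy at B3LYP-D3(BJ)/def2-SVP in the gas phase stands at 65.5 kcal/mol above the minimum at the reactant end of the path; C4-C9 is 2.66 Å long (bond order 0.10), C8-C5 is 1.93 Å long (0.34).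

Do the two bonds go one after the other? On the sequence, the blind forecast that C4-C9 would change before C8-C5 along the path holds: along the path C4-C9 changes before C8-C5.

Does the path divide into parts? On its shape, the forecast that the path would run in two stages does not hold: the path runs in one stage.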